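Before trusting any number, ask what the drawing alone can tell. Take `CC(=O)[N-:8]/[N+:7](C)=[N:5]/C` as drawn: it is a chain of three nitrogens. N8 at one end carries the acetyl group and a formal negative charge. N7 in the middle carries a methyl group and a formal positive charge. N5 at the other end carries a methyl group of its own and is joined to N7 by a double bond. Its partner is `Cl[C:2]#[CH:9]`, a triple bond with two different ends: C2 carries the chlorine and C9 carries a hydrogen. The two ends of the chain differ, and so do the two ends of the triple bond, so there are two ways of joining them.

What does each way make? Path 1 is drawn as `CC(=O)[N-:8]/[N+:7](C)=[N:5]/C.Cl[C:2]#[CH:9]>>CC(=O)[N:8]1[N:7](C)[N:5](C)[CH:9]=[C:2]1Cl`. There N5-C9 forms and N8-C2 forms. The chlorine then stands on the ring carbon beside the acetylated nitrogen. Path 2 is drawn as `CC(=O)[N-:8]/[N+:7](C)=[N:5]/C.Cl[C:2]#[CH:9]>>CC(=O)[N:8]1[N:7](C)[N:5](C)[C:2](Cl)=[CH:9]1`. There N5-C2 forms and N8-C9 forms. The chlorine now stands on the ring carbon beside N5, and the hydrogen stands on the ring carbon beside N8. Each product is a ring of five atoms. In each, the double bond N5-N7 drops to a single bond, and the triple bond C2-C9 drops to a double bond.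

Can the structures alone say which barrier is the lower one? From the drawing one would expect N8 to stay the nucleophilic end of the chain and N5 to be the electrophilic end. The forecaster reasoned that the chlorine would donate a lone pair into the triple bond. It reasoned that the accepting orbital would then have its largest coefficient on C9, a premise that is probably mistaken, since such donation shifts that orbital towards C2. From that premise the forecaster argued that the best orbital match would pair N8 with C9 and N5 with C2. The forecaster judged that the acetyl group would press on a chlorine placed beside it on path 1. It reasoned that path 2 would ease that contact by leaving the hydrogen beside the acetyl group. The forecaster expected that path 2 would have the lower barrier.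

Barriers are counted from the separated molecules; unless something else is named they are given in electronic energy, in the gas phase, at ωB97M-V/def2-TZVP//B3LYP-D3(BJ)/def2-SVP. The blind forecast that path 2 would have the lower barrier does not hold: the barrier in electronic energy above the separated molecules at ωB97M-V/def2-TZVP//B3LYP-D3(BJ)/def2-SVP in the gas phase on path 1, 12.6 kcal/mol, and that on path 2, 11.6 kcal/mol, are about the same.

How wide is that gap, stated on its own? The barrier in electronic energy above the separated molecules at ωB97M-V/def2-TZVP//B3LYP-D3(BJ)/def2-SVP in the gas phase of path 2 and that of path 1 lie 1.0 kcal/mol apart, which counts as about the same. A careful reader wants the plain consequence of that figure for the fork: path 2 and path 1 lie too close to name a winner.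

What, then, do the two saddle points look like? The answer needs bond orders and charges, and their meaning has to be fixed: the charges are IAO charges and the bond orders are of Wiberg's kind, in the IAO basis, at B3LYP-D3(BJ)/def2-SVP. Where on the path do they stand? The transition state is early in both paths. How far have the new bonds come on each path? On path 1, N5-C9 has made 31% of its change in bond order at the transition state of path 1, and N8-C2 has made 23% of its change in bond order. On path 2, N5-C2 has made 29% of its change in bond order at the transition state of path 2, and N8-C9 has made 26% of its change in bond order. At the transition state of path 2, N5-C2 and N8-C9 are about equally far along.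

Do the atoms at the ends of the chain tell the two apart? The two paths are about the same in the charge on N5 and the charge on N8, all at the transition state. That leaves the two carbons of the triple bond. Path 1 carries -0.22 e on C9 at the transition state of path 1 and -0.13 e on C2. Path 2 carries -0.11 e on C2 at the transition state of path 2 and -0.23 e on C9.

What about the far end of each path, the finished rings? The reaction energy in electronic energy between the separate, relaxed molecules of the two sides at ωB97M-V/def2-TZVP//B3LYP-D3(BJ)/def2-SVP in the gas phase on path 1, -66.6 kcal/mol, and that on path 2, -67.2 kcal/mol, are about the same.

A sceptic also asks for a second reading of the same two barriers, taken where the geometries were made. Path 1 has a barrier of 7.0 kcal/mol in electronic energy above the separated molecules at B3LYP-D3(BJ)/def2-SVP in the gas phase on path 1. Path 2 has a barrier of 6.0 kcal/mol in electronic energy above the separated molecules at B3LYP-D3(BJ)/def2-SVP in the gas phase on path 2.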